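I start with the drawing, as I would with any ring I meant to heat. The starting material is `[CH:3]1=[CH:7][C@@H:4](c2ccoc2)[N:5]=[N:8][CH2:9]1`. Its ring has six members, four carbons and two nitrogens, and the two nitrogens are joined by a double bond. A furan ring hangs on C4 as a furyl group, and C4 is bonded to N5. At the other nitrogen, N8 is bonded to C9, a plain methylene with no substituent. Between those two carbons lies the ring's alkene, C7 next to C4 and C3 next to C9.

The products are the diene `[CH2:9]=[CH:3]/[CH:7]=[CH:4]\c1ccoc1` and dinitrogen. Two bonds break, C4-N5 and C9-N8. C4-C7 rises to a double bond and C3-C9 rises to a double bond, while C7-C3 drops to a single bond. The nitrogen pair leaves with N8-N5 as the triple bond of dinitrogen.

The forecaster reasoned that the furyl group should help C4 as C4-N5 stretches. A plain methylene at C9 should get no such help. It expected C4-N5 to lengthen first and C9-N8 to follow. The forecaster reasoned that this gap should stay too small for a separate stage, and that one continuous stage should carry the ring over one saddle. The forecaster judged that losing dinitrogen should be strongly downhill. It expected a central transition state, since that pull should keep the saddle from being late. The forecaster reasoned that the strong new triple bond should make the loss of dinitrogen fairly easy. It expected the furyl group to lower the barrier a little further.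

Now to the calculation and the ring as it opens. Two conventions apply from here on. Unless something else is named, an energy here is an electronic energy at B3LYP-D3(BJ)/def2-SVP in the gas phase, and a barrier is counted from the minimum at the reactant end of the path. Also, bond orders are Wiberg bond orders in the IAO basis and charges are IAO charges.

The two ring bonds to nitrogen are the ones to look at on this path. In the computed path, at 2% of the stretch of the path in which the bonds change the electronic energy at B3LYP-D3(BJ)/def2-SVP in the gas phase is 2.1 kcal/mol above the minimum at the reactant end of the path, with C4-N5 at 1.63 Å (bond order 0.83), C9-N8 at 1.53 Å (0.92).

How high is the pass between the ring and the products? The calculation gives a barrier in electronic energy above the minimum at the reactant end of the path at B3LYP-D3(BJ)/def2-SVP in the gas phase that comes to 8.5 kcal/mol. Beside it stands a barrier in electronic energy above the minimum at the reactant end of the path at ωB97M-V/def2-TZVP//B3LYP-D3(BJ)/def2-SVP in the gas phase that comes to 12.9 kcal/mol. For the height of the climb, the blind forecast of 32.0 kcal/mol for the barrier in electronic energy above the minimum at the reactant end of the path at B3LYP-D3(BJ)/def2-SVP in the gas phase was 23.5 kcal/mol too high.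

Where does the transition state lie on this path? The transition state lies at 29% of the stretch of the path in which the bonds change. The blind forecast that the transition state would be central does not hold: judged by how far the bond changes have come, the transition state is early.

Past the saddle, the same two ring bonds are still the ones to watch. Next on the path, at 49% of the stretch of the path in which the bonds change the electronic energy at B3LYP-D3(BJ)/def2-SVP in the gas phase is 2.5 kcal/mol above the minimum at the reactant end of the path, with C4-N5 at 2.12 Å (bond order 0.27), C9-N8 at 1.94 Å (0.36).

Do the two ring bonds change together or one after the other? Each has a midpoint on the path to read. C4-N5 is half changed at 33% of the stretch of the path in which the bonds change; C9-N8 is half changed at 41% of that stretch. On the sequence: the blind forecast that C4-N5 would change before C9-N8 along the path has the numbers leaning for it: they put C4-N5 ahead, though not by enough on every measure for a firm call.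

One question remains, the overall shape of the path from ring to products. Regarding that shape, the forecast that the path would run in one stage holds: along the path the bonds change in one stage.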